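Start where the forecaster started. It could see the structures, the bonds that change, the level and the medium, and every number of the calculation was hidden from it. You are in the same seat now, so here is the step: `O=C[C@@H:1]([O:8][CH:3]=[O:4])[CH2:6]c1ccco1>>[OH:4][CH:3]=[O:8].O=C/[CH:1]=[CH:6]/c1ccco1`.

The step drawn here, read from left to right, is an ester pyrolysis (syn elimination of an acid from a carboxylic or carbonic ester).

Read the drawing with me. C1 carries the aldehyde group and the ester oxygen O8. Its neighbour C6 carries the furan ring and the hydrogen H6. O8 is joined to C3, and C3 bears the carbonyl oxygen O4. H6-O4 forms, while H6-C6 and C1-O8 break. On the product side C6-C1 has become a double bond, O8-C3 has risen to a double bond, and C3-O4 has dropped to a single bond.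

What would you guess from this picture alone? The forecaster reasoned that the new double bond would be conjugated with the aldehyde and with the furan ring. It argued that this should lower the barrier compared with a simple alkyl formate. The forecaster inferred a figure for the barrier from this. And the geometry at the top of the climb? The forecaster pictured C1-O8 as clearly stretched, with H6 roughly midway between C6 and O4. The forecaster concluded that the transition state should sit mid-path, since the new double bond would be only partly formed and the hydrogen shared.

Now to the calculation. What follows is free energy (harmonic, 1 atm) at ωB97M-V/def2-TZVP on geometries from B3LYP-D3(BJ)/def2-SVP in the gas phase, with each barrier counted from the reactant at its lowest located minimum, wherever nothing else is named.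

How high is the climb? The calculation arrives at a barrier of 48.2 kcal/mol above the reactant at its lowest located minimum, in free energy (harmonic, 1 atm) at ωB97M-V/def2-TZVP//B3LYP-D3(BJ)/def2-SVP in the gas phase. The blind forecast of 40.0 kcal/mol for the barrier in free energy (harmonic, 1 atm) above the reactant at its lowest located minimum at ωB97M-V/def2-TZVP//B3LYP-D3(BJ)/def2-SVP in the gas phase turned out 8.2 kcal/mol too low. Set the two sides of the reaction against each other and you get a reaction energy of -3.8 kcal/mol between the separate, relaxed molecules of the two sides, in free energy (harmonic, 1 atm) at ωB97M-V/def2-TZVP//B3LYP-D3(BJ)/def2-SVP in the gas phase. What about the path between them? The path runs in one stage.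

Next, picture the saddle point. There the reacting atoms form a ring of six atoms. Take the bond that H6 is leaving, for which the optimised structures give H6-C6 at 1.10 Å at the reactant end of the path and H6-C6 at 1.31 Å at the transition state. The forecast of 1.38 Å for H6-C6 turned out 0.07 Å too long, which counts as a hit. Now take the bond to the ester oxygen, where you find C1-O8 at 1.44 Å at the reactant end of the path and C1-O8 at 1.97 Å at the transition state. The forecast of 2.05 Å for C1-O8 turned out 0.08 Å too long, which counts as a hit. On the receiving side the geometry shows H6-O4 at 1.33 Å, and the path closes with H6-O4 at 1.00 Å at the product end of the path. The four atoms from H6 round to O8 define an angle H6-C6-C1-O8 of 22° at the transition state.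

Lengths are one measure, and you can also look at the electrons. The bond orders are of Wiberg's kind, in the IAO basis and the charges are IAO charges, at B3LYP-D3(BJ)/def2-SVP. The three bonds that form or break show a bond order of 0.46 for H6-C6 at the transition state, a bond order of 0.39 for C1-O8 and a bond order of 0.35 for H6-O4. Around the ring, the other bonds show a bond order of 1.29 for C6-C1, a bond order of 1.44 for O8-C3 and a bond order of 1.49 for C3-O4.

And the charges? The travelling hydrogen has a charge of 0.16 e on H6 at the reactant end of the path and a charge of 0.28 e on H6 at the transition state. The ester oxygen has a charge of -0.34 e on O8 at the reactant end of the path and a charge of -0.44 e on O8 at the transition state.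

How far has each bond come, then? Counted as progress, H6-C6 has made 50% of its change in bond order, and H6-O4 has made 48% of its change in bond order. H6-C6 and H6-O4 are about equally far along at the transition state. C1-O8 has made 57% of its change in bond order at the transition state. The three forming and breaking bonds have made 52% of their change in bond order on average, with a synchronicity of 0.95 at the transition state.

So where on the path does the saddle point sit? The blind forecast that the transition state would be central holds: the transition state is central.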